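`Br[C:8]([CH:5]=[CH2:4])=[CH2:6].FC(F)C[CH:1]=[O:2]`

Only one thing changes between these two reactions: the group on C8. In the bromo member that group is a bromine atom, in the methylsulfonyl member it is a methylsulfonyl group, and the carbonyl partner stays the same in both. Here is the bromo reaction as drawn, `Br[C:8]([CH:5]=[CH2:4])=[CH2:6].FC(F)C[CH:1]=[O:2]>>FC(F)C[C@@H:1]1[CH2:4][CH:5]=[C:8](Br)[CH2:6][O:2]1`, and here is the methylsulfonyl reaction, `CS(=O)(=O)[C:8]([CH:5]=[CH2:4])=[CH2:6].FC(F)C[CH:1]=[O:2]>>CS(=O)(=O)[C:8]1=[CH:5][CH2:4][C@H:1](CC(F)F)[O:2][CH2:6]1`.

Where does the group sit? Follow the labels along the chain of four carbons: C4, C5, C8, C6. C8 takes on no new bonding partner itself. It is joined directly to C6, though, and C6 is one end of a new bond, C6-O2. The other new bond, C4-C1, closes at C4, which is joined to C5, and C5 is joined to C8. So the group stands next to a reacting atom, on a carbon that forms no new bond. Two bonds form and a ring of six atoms closes. C5-C8 rises to a double bond, and C4-C5, C8-C6 and C1-O2 each drop to a single bond.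

What do you want to know now? What does the swap do to the barrier? How do the two new bonds stand at the transition state? Where does each reaction end up?

Start with the convention for every energy you will meet: unless something else is named, an energy here is an electronic energy at ωB97M-V/def2-TZVP on geometries from B3LYP-D3(BJ)/def2-SVP in the gas phase and a barrier is counted from the separated molecules. Now the barrier. In the calculation, from the bromo member to the methylsulfonyl member the barrier in electronic energy above the separated molecules at ωB97M-V/def2-TZVP//B3LYP-D3(BJ)/def2-SVP in the gas phase goes down by 7.5 kcal/mol, from 28.7 kcal/mol to 21.2 kcal/mol.

Next, look into each transition state, and keep one definition in mind: bond orders are Wiberg bond orders in the IAO basis, at B3LYP-D3(BJ)/def2-SVP. In each member the reacting atoms form a ring of six atoms, and the shape is exo. Which bond do you ask about first? Take C6-O2, on the atom joined to C8: how long is it, and how far has it come? Then take C4-C1 and ask the same. And how evenly do the two change? In the optimised structures, the two members are about the same in the C4-C1 distance, the C6-O2 distance, the mean share of their change in bond order that the two forming bonds have made and the synchronicity, all at the transition state.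

Where on the path does the transition state stand? The transition state is central in both members. And what about the end of the path? The reaction energy in electronic energy between the separate, relaxed molecules of the two sides at ωB97M-V/def2-TZVP//B3LYP-D3(BJ)/def2-SVP in the gas phase for the bromo member, -31.2 kcal/mol, is higher than that for the methylsulfonyl member, -32.8 kcal/mol.

One thing is left for you to judge: how far does the effect on the barrier hang on the level of theory? Keep the first pair of barriers in view: the barrier in electronic energy above the separated molecules at B3LYP-D3(BJ)/def2-SVP in the gas phase for the bromo member, 22.1 kcal/mol, is higher than that for the methylsulfonyl member, 14.4 kcal/mol.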